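Notes to self on this pair. In `C[N:5]1[C:4](=[O:3])[C:9](=O)[C:1](Cl)=[C:8]1c1cccc(C(F)(F)F)c1` the ring has five atoms: N5 carries a methyl group, C4 and C9 are both carbonyl carbons, C1 carries chlorine, and C8 carries the aryl group, here 3-(trifluoromethyl)phenyl. Its counterpart `C[N:5]1[C:4](=[O:3])[C:9](=O)[C:1](Cl)=[C:8]1c1c(F)c(F)c(F)c(F)c1F` has the same ring with pentafluorophenyl on C8. The step as drawn is `C[N:5]1[C:4](=[O:3])[C:9](=O)[C:1](Cl)=[C:8]1c1cccc(C(F)(F)F)c1>>C/[N:5]=[C:8](\c1cccc(C(F)(F)F)c1)[C:1](Cl)=[C:9]=O.[C-:4]#[O+:3]`. N5-C4 and C4-C9 break, and C4 leaves with O3 as carbon monoxide. C4-O3 rises to a triple bond, N5-C8 rises to a double bond, C9-C1 rises to a double bond, and C1-C8 drops to a single bond, which leaves an imine and a ketene in one open chain. The varied group sits on C8. That atom is an end of neither breaking bond, and it is bonded directly to N5, which is.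

The forecaster pictured N5 pushing electrons toward C8 at the transition state, with positive character developing on C8. It reasoned that a meta trifluoromethyl group would withdraw moderately and would leave the aryl ring able to share that charge. The pentafluorophenyl group was expected to pull strongly on C8 and N5, and its ortho fluorines should twist it out of conjugation. The forecaster reasoned that both effects would hinder the flow from N5 and raise the barrier for the pentafluorophenyl member. The forecaster expected the 3-(trifluoromethyl)phenyl member to have the lower barrier, and it guessed a size for the gap.

Unless something else is named, an energy here is an electronic energy at ωB97M-V/def2-TZVP on geometries from B3LYP-D3(BJ)/def2-SVP in the gas phase, and a barrier is counted from the reactant at its lowest located minimum. On the ordering of the two members, the blind forecast that the 3-(trifluoromethyl)phenyl member would have the lower barrier does not hold: the barrier in electronic energy above the reactant at its lowest located minimum at ωB97M-V/def2-TZVP//B3LYP-D3(BJ)/def2-SVP in the gas phase for the pentafluorophenyl member, 45.6 kcal/mol, is lower than that for the 3-(trifluoromethyl)phenyl member, 47.2 kcal/mol. The blind forecast of 1.5 kcal/mol for the gap by which the 3-(trifluoromethyl)phenyl member would lie below the other, both barriers taken in electronic energy above the reactant at its lowest located minimum at ωB97M-V/def2-TZVP//B3LYP-D3(BJ)/def2-SVP in the gas phase, came out 3.1 kcal/mol too large. In the calculation, the barrier in electronic energy above the reactant at its lowest located minimum at ωB97M-V/def2-TZVP//B3LYP-D3(BJ)/def2-SVP in the gas phase of the 3-(trifluoromethyl)phenyl member lies 1.6 kcal/mol above that of the pentafluorophenyl member.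

Now the two transition states. The bond to ask about next is N5-C4, at the atom beside C8, and then C4-C9. By bond order is meant the Wiberg bond order in the IAO basis, at B3LYP-D3(BJ)/def2-SVP. One optimised saddle point has lengths of 2.16 Å for N5-C4 and 2.30 Å for C4-C9 at the transition state of the 3-(trifluoromethyl)phenyl member. The other has lengths of 2.17 Å for N5-C4 and 2.27 Å for C4-C9 at the transition state of the pentafluorophenyl member. Set side by side, the two members are about the same in the N5-C4 distance, the mean share of their change in bond order that the two breaking bonds have made and the synchronicity, all at the transition state. The transition state is late in both members. The step ends at the open chain and carbon monoxide, and the reaction energy in electronic energy between the separate, relaxed molecules of the two sides at ωB97M-V/def2-TZVP//B3LYP-D3(BJ)/def2-SVP in the gas phase for the pentafluorophenyl member, 33.5 kcal/mol, is lower than that for the 3-(trifluoromethyl)phenyl member, 35.8 kcal/mol. And the barriers from the method used for the geometries? The barrier in electronic energy above the reactant at its lowest located minimum at B3LYP-D3(BJ)/def2-SVP in the gas phase for the pentafluorophenyl member, 48.2 kcal/mol, is lower than that for the 3-(trifluoromethyl)phenyl member, 50.2 kcal/mol.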